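Question: for the step `N[CH:4]1[C:8](=O)[CH2:3]1>>N[CH2:4][CH:3]=[C:8]=O`, how high is the barrier, how long are the changing bonds at the transition state, and where does that transition state lie along the path?

The forecaster could see the two structures, the bonds that change, the level and the medium; it could see no number of the calculation. The drawing gives the starting point. In the reactant, C3, C4 and C8 make a three-membered ring. C8 carries the carbonyl oxygen, C4 carries the amino group, and C3 carries H3. In the product the ring is gone, and the chain runs from the amino group through C4 and C3 to C8. C4-H3 forms, C3-H3 breaks and C4-C8 breaks, while C3-C8 gains double-bond character. H3 thus passes between two neighbouring ring carbons as the ring opens.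

The forecaster reasoned that breaking C4-C8 would leave electron deficiency on C4. It expected the amino group on C4 to donate its lone pair into that developing empty orbital, and this donation should make the ring opening easier. The forecaster expected a barrier under that of the unsubstituted ring. The forecaster mistakenly argued that H3 would have to migrate across a breaking bond; in fact the bond that H3 crosses, C3-C4, stays intact. From its mistaken premise it judged this motion to be geometrically awkward, and it concluded that the motion would keep the barrier up despite the donor's help. It reasoned that the amino group would let the ring open ahead of the hydrogen transfer. At the transition state C4-C8 should therefore be stretched well past an ordinary single bond, and C4-H3 should still be long. The forecaster pictured H3 shared between C3 and C4 with the ring largely open. It judged that such a transition state would be neither clearly early nor late, so it should count as central.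

The answer starts with the energies. What follows is electronic energy at ωB97M-V/def2-TZVP on geometries from B3LYP-D3(BJ)/def2-SVP in the gas phase wherever nothing else is named, with each barrier counted from the minimum at the reactant end of the path. For the overall step the calculation arrives at a reaction energy of -18.9 kcal/mol in electronic energy between the minima at the two ends of the path at ωB97M-V/def2-TZVP//B3LYP-D3(BJ)/def2-SVP in the gas phase. The climb to the transition state comes out as a barrier of 51.2 kcal/mol in electronic energy above the minimum at the reactant end of the path at ωB97M-V/def2-TZVP//B3LYP-D3(BJ)/def2-SVP in the gas phase. The blind forecast of 38.0 kcal/mol for the barrier in electronic energy above the minimum at the reactant end of the path at ωB97M-V/def2-TZVP//B3LYP-D3(BJ)/def2-SVP in the gas phase lies 13.2 kcal/mol under the calculated value.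

The geometry comes next. The ring bond C4-C8 has a C4-C8 distance of 1.48 Å at the reactant end of the path and a C4-C8 distance of 1.56 Å at the transition state. The forecast of 2.20 Å for C4-C8 is 0.64 Å longer than the calculated value. For the new bond to H3, the optimised structures have a C4-H3 distance of 1.10 Å at the product end of the path and a C4-H3 distance of 1.20 Å at the transition state. The forecast of 1.45 Å for C4-H3 is 0.25 Å longer than the calculated value. On the departing side of H3, the computed path has a C3-H3 distance of 1.10 Å at the reactant end of the path and a C3-H3 distance of 1.47 Å at the transition state. C3-H3 at the transition state, 1.47 Å, is longer than C4-H3, 1.20 Å.

The last part of the question concerns the position of the transition state. The charges are IAO charges and the bond orders are of Wiberg's kind, in the IAO basis, at B3LYP-D3(BJ)/def2-SVP. The three bonds that form or break carry a C4-H3 bond order of 0.63 at the transition state, a C3-H3 bond order of 0.28 and a C4-C8 bond order of 0.81. The remaining changing bond, C3-C8, carries a C3-C8 bond order of 1.33. The migrating atom H3 has 0.15 e on H3 at the reactant end of the path and 0.22 e on H3 at the transition state. The carbonyl carbon C8 has 0.40 e on C8 at the reactant end of the path and 0.34 e on C8 at the transition state. Along the path the bonds change in one stage. Along the path C3-H3 changes before C4-C8, and along the path C4-H3 changes before C4-C8. C4-H3 has covered 67% of the way to its product bond order at the transition state, and C3-H3 has covered 70% of the way to its product bond order. C4-C8 has covered 14% of the way to its product bond order. The forecast that the ring would open ahead of the hydrogen transfer does not hold. The three forming and breaking bonds have made 50% of their change in bond order on average. The step has a synchronicity of 0.64 at the transition state. The blind forecast that the transition state would be central holds: this is a central transition state.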